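The forecaster saw the two structures, the bonds that change, the level and the medium, and it saw no number of the calculation. The step as drawn is `C=C[C:3](C(=O)OC)=[N+:2]=[N-:4].COC(=O)OC[C:7]#[CH:9]>>C=C[C@@:3]1(C(=O)OC)[N:2]=[N:4][CH:9]=[C:7]1COC(=O)OC`. As drawn, from left to right, this step is a 1,3-dipolar cycloaddition of a diazo compound to an alkyne. Partner A is `C=C[C:3](=[N+:2]=[N-:4])C(=O)OC`, which bears N2, C3 and N4, and partner B is `[CH:9]#[C:7]COC(=O)OC`, which bears C7 and C9.

Reading the drawing comes next. Two new bonds form: C3-C7 and N4-C9. In the product, C3, N2, N4, C9 and C7 make up a ring of five atoms. C3 carries the vinyl group and the ester group, C7 carries the side chain with the carbonate, and C9 keeps its hydrogen. C3-N2 drops to a single bond. C7-C9 stands as a triple bond in partner B and as a double bond in the product.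

From these structures the forecaster built its expectations. The forecaster reasoned that the ester and the vinyl group would delocalise the negative character of the diazo carbon. It expected C3 to be the softer, more nucleophilic end of partner A. The forecaster inferred that the bond from C3 to C7 should be more advanced than the bond from N4 to C9. It expected the carbon-carbon distance to be distinctly shorter than the nitrogen-carbon distance. The forecaster judged the carbonate to be remote and mainly inductive, and it expected the alkyne to be neither strongly activated nor deactivated. The forecaster reasoned that the alkyne was no electron-poor partner and that conjugation stabilised the diazo compound. It expected a barrier somewhat above what a reactive partner would give. The forecaster concluded that bond formation would be partial at both ends. It expected the transition state to lie near the middle of the reaction coordinate.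

Now the calculation. Here the level is ωB97X-D/def2-TZVP//B3LYP-D3(BJ)/def2-SVP in the gas phase, energies are told in enthalpy and a barrier is measured from the separated molecules, save where something else is named. The path runs in one stage.

What does it cost to bend the two molecules into the shape they have at the saddle point, and what comes back from their contact? The 21.4 kcal/mol of electronic energy to distort partner A, the 11.5 kcal/mol of electronic energy to distort partner B and the electronic interaction energy of -22.0 kcal/mol between them add up to the barrier of 10.9 kcal/mol in electronic energy above the separated molecules at B3LYP-D3(BJ)/def2-SVP in the gas phase. The electronic distortion energy of partner B at B3LYP-D3(BJ)/def2-SVP in the gas phase, 11.5 kcal/mol, is smaller than that of partner A, 21.4 kcal/mol.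

Over the whole step, the calculation arrives at a -40.8 kcal/mol reaction energy between the separate, relaxed molecules of the two sides, in enthalpy at ωB97X-D/def2-TZVP//B3LYP-D3(BJ)/def2-SVP in the gas phase.

Then the surroundings, taken one at a time. At B3LYP-D3(BJ)/def2-SVP, in electronic energy, the SMD (solvation model based on density) continuum model of toluene in place of the gas phase raises the barrier, counted from the separated molecules, by 2.0 kcal/mol. At B3LYP-D3(BJ)/def2-SVP, in electronic energy, the SMD (solvation model based on density) continuum model of acetonitrile in place of the gas phase raises the barrier, counted from the separated molecules, by 2.9 kcal/mol.

Now the climb in enthalpy. In the calculation, level after level on the same structures (the saddle point and the minima on both sides, from B3LYP-D3(BJ)/def2-SVP), the barrier in enthalpy above the separated molecules in the gas phase reads 11.5 kcal/mol at B3LYP-D3(BJ)/def2-SVP, 20.3 kcal/mol at B3LYP/6-31G(d), 20.2 kcal/mol at M06-2X/def2-TZVP, 17.5 kcal/mol at ωB97M-V/def2-TZVP and 20.7 kcal/mol at ωB97X-D/def2-TZVP. The blind forecast of 21.0 kcal/mol for the barrier in enthalpy above the separated molecules at ωB97X-D/def2-TZVP//B3LYP-D3(BJ)/def2-SVP in the gas phase turned out 0.3 kcal/mol too high, which counts as a hit.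

The geometry of the saddle point is the next thing a chemist would want to look at. The optimised structure has C3-C7 at 2.31 Å at the transition state. The forecast of 2.25 Å for C3-C7 turned out 0.06 Å too short, which counts as a hit. The other new bond stands at N4-C9 at 2.10 Å. The forecast of 2.45 Å for N4-C9 turned out 0.35 Å too long. The forecast that the carbon-carbon distance would be distinctly shorter than the nitrogen-carbon distance does not hold: the order is reversed. For scale, the product ring has C3-C7 at 1.52 Å at the product end of the path and N4-C9 at 1.42 Å.

How far have the bonds come at the top of the climb? The bond orders are of Wiberg's kind, in the IAO basis and the charges are IAO charges, at B3LYP-D3(BJ)/def2-SVP. The two new bonds show C3-C7 with a bond order of 0.26 at the transition state and N4-C9 with a bond order of 0.36. The bonds already present in the partners show C3-N2 with a bond order of 1.21, C7-C9 with a bond order of 2.49 and N2-N4 with a bond order of 2.27. C3-C7 has covered 27% of the way to its product bond order, and N4-C9 has covered 32% of the way to its product bond order. N4-C9 and C3-C7 are about equally far along at the transition state, with a synchronicity of 0.92 at the transition state. The forecast that C3-C7 would be more advanced than N4-C9 does not hold. The two forming bonds have made 30% of their change in bond order on average at the transition state. The blind forecast that the transition state would be central does not hold: this is an early transition state.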